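Question: for the step `C[Si-:8](C)[S@H+:2]Cc1ccc(Br)cc1>>C[SiH:8](C)[S:2]Cc1ccc(Br)cc1`, follow the path from the reactant end to the product end and state where the transition state lies and what barrier the step has.

At the reactant end every bond stands as drawn in `C[Si-:8](C)[S@H+:2]Cc1ccc(Br)cc1`. Si8 carries two methyl groups and a formal negative charge, and it has three bonds drawn to it: two to methyl carbons and one to S2. S2 carries a formal positive charge and also has three bonds drawn: to Si8, to H2 and to the methylene carbon of a benzyl group with bromine on its ring. The step drawn here, read from left to right, is a shift of a hydrogen from sulfur to silicon in the Lewis adduct of a silylene with a single thiol molecule, the second half of the insertion into the S-H bond, computed in the gas phase.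

Reading the two sides against each other, Si8-H2 forms and S2-H2 breaks. The product `C[SiH:8](C)[S:2]Cc1ccc(Br)cc1` has four bonds drawn at Si8 and two at S2, and neither atom carries a formal charge there. Si8-S2 is drawn single on both sides, the two methyl groups stay on Si8, and the benzyl group stays on S2. H2 is thus the atom that changes partner.

What the structures leave open is the place of the transition state and the height of the barrier. The setting, unless another is named: electronic energy, B3LYP-D3(BJ)/def2-SVP, the gas phase, with a barrier measured from the minimum at the reactant end of the path. In addition, by bond order is meant the Wiberg bond order in the IAO basis. With that in place, the atoms to look at are H2 and its two neighbours, Si8 and S2. Once 23% of the stretch of the path in which the bonds change lies behind, the electronic energy at B3LYP-D3(BJ)/def2-SVP in the gas phase has come to 7.8 kcal/mol above the minimum at the reactant end of the path; Si8-H2 measures 2.10 Å (bond order 0.14), S2-H2 measures 1.39 Å (0.82).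

The path has a single stage. Where does the transition state lie? The transition state lies at 59% of the stretch of the path in which the bonds change. How high is the barrier? The climb comes to a 9.5 kcal/mol barrier above the minimum at the reactant end of the path, in electronic energy at B3LYP-D3(BJ)/def2-SVP in the gas phase. Beside it stands a 12.8 kcal/mol barrier above the minimum at the reactant end of the path, in electronic energy at ωB97M-V/def2-TZVP//B3LYP-D3(BJ)/def2-SVP in the gas phase. Is the transition state early or late in its bond orders? At the transition state the two forming and breaking bonds stand, on average, at 53% of their change in bond order; under 40% counts as early and over 60% as late, so it is central; the per cent of the stretch measures something else, the place on the way.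

Next, the two bonds to read again are Si8-H2 and S2-H2. Once 78% of the stretch of the path in which the bonds change lies behind, the electronic energy at B3LYP-D3(BJ)/def2-SVP in the gas phase has come to 7.4 kcal/mol above the minimum at the reactant end of the path; Si8-H2 measures 1.57 Å (bond order 0.71), S2-H2 measures 1.81 Å (0.25). The point at 78% of that stretch is not the path's end: its energy stands 60.0 kcal/mol above the minimum at the product end of the path. The calculation gives a -52.6 kcal/mol reaction energy between the minima at the two ends of the path, in electronic energy at B3LYP-D3(BJ)/def2-SVP in the gas phase.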